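What could the forecaster see, and what stayed hidden? The forecaster could see the drawn structures and the list of bonds that change. It could see no number of the calculation. The reaction as drawn is `[C@](OCC(F)(F)F)([NH+:10]1CCCC1)(C1=C(S[C@@H]2CNCC2)S[C@@H]2[C@H](C(=O)N21)[C@H](O)C)[O-:2].c1cc[nH:8][c:4](c1)=[O:7]>>O[C@H](C)[C@H]1C(N2[C@@H]1SC(=C2[C@@]([OH:2])([N:10]1CCCC1)OCC(F)(F)F)S[C@H]1CCNC1)=O.c1cc[n:8][c:4]([OH:7])c1`.

What happens here is a proton relay via 2-pyridone that turns a zwitterionic tetrahedral adduct into the neutral form.

What can be read off the drawing? In the substrate, O2 bears a formal negative charge and N10 a formal positive charge, and N10 also carries H10. In the pyridone, N8 carries H8 and O7 is bonded to C4. On the right side, the former H8 is bonded to O2 and the former H10 is bonded to O7, and both formal charges are gone. Two bonds form, O2-H8 and H10-O7. Two break, N10-H10 and N8-H8.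

How high should the barrier be? The forecaster reasoned that opposite charges on centres bonded to the same carbon would be very costly. The forecaster judged that O2 would remain a strong base and that N10-H10 would remain a strong acid. The forecaster concluded that collapsing the charges should release much energy, even with the less favoured tautomer among the products. The forecaster argued that a step so favourable should have a low barrier.

How long should the changing bonds on the pyridone be at the transition state? The forecaster reasoned that O2 was the most basic site and that the proton on N8 was fairly acidic. H8 should therefore move towards O2 and leave the pyridone with a growing negative charge. That charge should then pull H10 towards O7. The forecaster expected N8-H8 to be clearly stretched at the transition state. H10-O7 should remain long there, because H10 should stay largely on N10.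

What does the calculation give for the energies? A neural network potential named OrbMol v2 produced both energies and geometries. In what follows, the scale is gas-phase free energy (298 K and 1 atm, Grimme's treatment of low modes), from the path's first minimum, where nothing else is named; at the reactant end the molecules lie together as one complex. For the balance of the step, the calculation shows a reaction energy that comes to -1.9 kcal/mol from one end of the path to the other, where the products lie together as one complex. At this level, and from complex to complex, the step releases less energy than the forecaster expected. The climb comes out as a 1.4 kcal/mol barrier. The blind forecast of 3.0 kcal/mol for the barrier was 1.6 kcal/mol too high. The path began from one initial conformer.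

Where do the atoms stand around the two protons? Around H8, O2 shows O2-H8 of length 1.16 Å in the transition structure and an O2-H8 distance of 0.99 Å at the product end of the path. Around H10, N10 shows N10-H10 measuring 1.05 Å at the path's reactant end and an N10-H10 distance of 1.12 Å in the transition structure. For the next numbers, bond orders are Wiberg values, from GFN2-xTB. The saddle point has an O2-H8 bond order of 0.50 in the transition state and an N10-H10 bond order of 0.65.

What of the new bond at O7? The saddle point shows an O7-C4 bond order of 1.37 and an H10-O7 bond order of 0.24. The product carries H10-O7 at 1.00 Å at the end of the path. The computed saddle point shows H10-O7 of length 1.43 Å in the transition structure. The forecast of 1.50 Å for H10-O7 came out 0.07 Å too long. H10-O7 in the transition structure, 1.43 Å, is longer than O2-H8, 1.16 Å.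

What remains is the bond on the pyridone nitrogen. The saddle point shows an N8-H8 bond order of 0.36 in the transition structure. The distance between N8 and H8 appears as an N8-H8 distance of 1.05 Å at the path's start and an N8-H8 distance of 1.35 Å at the saddle. The forecast of 1.30 Å for N8-H8 ended up 0.05 Å too short. The potential was fitted to ωB97M-V with def2-TZVPD. One shift fitted to DFT on related steps lowered the energy of the saddle point by three tenths of a kcal/mol.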